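What do we mean by the barrier of this step, and how high is it?

Let us start with the drawing, before any energy: `CC(=O)/[CH:8]=[N+:5](\C)[CH2-:1].C1CC1[CH:4]=[CH2:2]>>CC(=O)[C@@H:8]1[N:5](C)[CH2:1][CH2:2][C@H:4]1C1CC1`. C8 carries an acetyl group and is bonded to N5. N5 carries a methyl group and the bare methylene end C1. On the alkene, C4 carries a cyclopropyl ring and C2 is the terminal methylene. The new bonds are C8-C4 and C1-C2. The product `CC(=O)[C@H]1[C@H](C2CC2)CCN1C` contains a five-membered ring with one nitrogen atom.

The step drawn here, read from left to right, is a 1,3-dipolar cycloaddition of an azomethine ylide to an alkene.

Now think as the forecaster did, with only these structures at hand. The forecaster reasoned that the acetyl group would draw electron density out of the ylide and weaken its donor role. To the forecaster the alkene would offer a high-lying empty orbital, which would leave a mediocre electronic match. The forecaster expected a barrier above that of an electron-poor partner. It reasoned that the reactivity of the ylide would temper that barrier. The forecaster reasoned that two new carbon-carbon sigma bonds would replace one carbon-carbon pi bond and the delocalized ylide. It expected that exchange to release energy, and it thought the acetyl group on the ylide would trim the release.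

Before we compare anything, we need a convention. The setting, unless another is named: electronic energy, ωB97M-V/def2-TZVP//B3LYP-D3(BJ)/def2-SVP, the gas phase, with a barrier measured from the separated molecules.

For this saddle point the calculation finds a 4.9 kcal/mol barrier in electronic energy above the separated molecules at ωB97M-V/def2-TZVP//B3LYP-D3(BJ)/def2-SVP in the gas phase. The blind forecast of 13.0 kcal/mol for the barrier in electronic energy above the separated molecules at ωB97M-V/def2-TZVP//B3LYP-D3(BJ)/def2-SVP in the gas phase lies 8.1 kcal/mol over the calculated value.

Now take the kinds of energy in turn, as rungs of a ladder. The first rung holds a 6.4 kcal/mol barrier in electronic energy with zero-point energy above the separated molecules at ωB97M-V/def2-TZVP//B3LYP-D3(BJ)/def2-SVP in the gas phase. Then comes a 5.8 kcal/mol barrier in enthalpy above the separated molecules at ωB97M-V/def2-TZVP//B3LYP-D3(BJ)/def2-SVP in the gas phase.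

The free energy of activation is the gap in free energy between the saddle point and the starting molecules, with the entropy term at a given temperature included beside the enthalpy.

The harmonic treatment gives a 19.0 kcal/mol barrier in free energy (harmonic, 1 atm) above the separated molecules at ωB97M-V/def2-TZVP//B3LYP-D3(BJ)/def2-SVP in the gas phase. Treating the low modes in the other way brings a 19.7 kcal/mol barrier in free energy (low modes after Grimme, 1 atm) above the separated molecules at ωB97M-V/def2-TZVP//B3LYP-D3(BJ)/def2-SVP in the gas phase. A change of standard state on the harmonic values gives a 17.1 kcal/mol barrier in free energy (harmonic, 1 M) above the separated molecules at ωB97M-V/def2-TZVP//B3LYP-D3(BJ)/def2-SVP in the gas phase. The same change on the low-mode values gives a 17.8 kcal/mol barrier in free energy (low modes after Grimme, 1 M) above the separated molecules at ωB97M-V/def2-TZVP//B3LYP-D3(BJ)/def2-SVP in the gas phase.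

Finally, let us see where the step leads. The path ends with a reaction energy that comes to -52.3 kcal/mol in electronic energy between the minima at the two ends of the path at ωB97M-V/def2-TZVP//B3LYP-D3(BJ)/def2-SVP in the gas phase. The geometry level itself has a reaction energy that comes to -43.2 kcal/mol in electronic energy between the minima at the two ends of the path at B3LYP-D3(BJ)/def2-SVP in the gas phase. The calculation also has a reaction energy that comes to -60.7 kcal/mol in electronic energy between the separate, relaxed molecules of the two sides at ωB97M-V/def2-TZVP//B3LYP-D3(BJ)/def2-SVP in the gas phase. The blind forecast of -48.0 kcal/mol for the reaction energy in electronic energy between the separate, relaxed molecules of the two sides at ωB97M-V/def2-TZVP//B3LYP-D3(BJ)/def2-SVP in the gas phase lies 12.7 kcal/mol over the calculated value.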